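Start with what the drawing shows, and assume nothing beyond it. The ketene `CC[C:3](C)=[C:6]=O` carries an ethyl and a methyl group on its terminal carbon C3, and C6 is its central carbon. Its partner is `O=[C:2]=[CH:9]C(F)(F)F` or `O=[C:2]=[CH:9]Br`: C2 is the central carbon, and the terminal carbon C9 bears a hydrogen and either the trifluoromethyl group or a bromine atom. C3-C2 forms and C6-C9 forms, while C3-C6 drops to a single bond and C9-C2 drops to a single bond. The products, `CC[C@:3]1(C)[C:6](=O)[C@@H:9](C(F)(F)F)[C:2]1=O` and `CC[C@:3]1(C)[C:6](=O)[C@@H:9](Br)[C:2]1=O`, each hold a four-membered ring with two carbonyl groups. The one group that differs sits directly on C9, an atom that gains a bond.

What should that group do? The forecaster reasoned that the dialkyl ketene would be the nucleophile at C3 and the partner the electrophile at C2. The forecaster expected negative charge to develop on C9 and the attached oxygen. The forecaster expected the trifluoromethyl group to stabilize that charge strongly by pure inductive withdrawal. The forecaster thought bromine less effective, with its filled lone pairs on the carbon that must carry the charge. The forecaster concluded that the trifluoromethyl member would have the lower barrier, and it guessed a size for the gap.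

First, which energy is meant? Here, unless something else is named, an energy here is an electronic energy at ωB97M-V/def2-TZVP on geometries from B3LYP-D3(BJ)/def2-SVP in the gas phase, and a barrier is counted from the separated molecules. The blind forecast that the trifluoromethyl member would have the lower barrier does not hold: the barrier in electronic energy above the separated molecules at ωB97M-V/def2-TZVP//B3LYP-D3(BJ)/def2-SVP in the gas phase for the bromo member, 9.3 kcal/mol, is lower than that for the trifluoromethyl member, 11.8 kcal/mol. On the size of the gap, the blind forecast of 2.0 kcal/mol for the gap by which the trifluoromethyl member would lie below the other, both barriers taken in electronic energy above the separated molecules at ωB97M-V/def2-TZVP//B3LYP-D3(BJ)/def2-SVP in the gas phase, came out 4.5 kcal/mol too large. Between the two members, the barrier in electronic energy above the separated molecules at ωB97M-V/def2-TZVP//B3LYP-D3(BJ)/def2-SVP in the gas phase of the bromo member lies 2.5 kcal/mol below that of the trifluoromethyl member.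

What do the transition states have to say? The charges are IAO charges and the bond orders are of Wiberg's kind, in the IAO basis, at B3LYP-D3(BJ)/def2-SVP. How far have the new bonds come? The mean share of their change in bond order that the two forming bonds have made at the transition state of the trifluoromethyl member, 47%, is larger than that at the transition state of the bromo member, 40%. The group stands at one end of C6-C9, and C3-C2 lies across the ring from it. Which of these two bonds is further along in each member? C3-C2 is further along than C6-C9 at the transition state of the trifluoromethyl member, and C3-C2 is further along than C6-C9 at the transition state of the bromo member. How evenly do the two bonds change? The synchronicity at the transition state of the trifluoromethyl member, 0.37, is larger than that at the transition state of the bromo member, 0.30. And where on the path does each transition state stand? The transition state of the trifluoromethyl member is central, and the transition state of the bromo member is early.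

Do the charges on the reacting carbons tell the members apart? The two members are about the same in the charge on C3, the charge on C6 and the charge on C9, all at the transition state. One carbon remains to be checked: the charge on C2 at the transition state of the trifluoromethyl member, 0.32 e, is more positive than that at the transition state of the bromo member, 0.29 e.

Where does the step end? The reaction energy in electronic energy between the separate, relaxed molecules of the two sides at ωB97M-V/def2-TZVP//B3LYP-D3(BJ)/def2-SVP in the gas phase for the bromo member, -34.4 kcal/mol, is lower than that for the trifluoromethyl member, -29.6 kcal/mol.

One last question for a sceptic: what do the barriers look like with the method that supplied the geometries? The barrier in electronic energy above the separated molecules at B3LYP-D3(BJ)/def2-SVP in the gas phase for the bromo member, 5.7 kcal/mol, is lower than that for the trifluoromethyl member, 8.7 kcal/mol.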